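`[CH2:5]=[N+:7]=[N-:1].N#CC[C:2]#[CH:9]>>N#CC[C:2]1=[CH:9][CH2:5][N:7]=[N:1]1`

`Clc1ccc([CH:5]=[N+:7]=[N-:1])cc1.N#CC[C:2]#[CH:9]>>N#CC[C:2]1=[CH:9][C@H:5](c2ccc(Cl)cc2)[N:7]=[N:1]1`

The two reactions drawn here belong to one class: read from left to right, each is a 1,3-dipolar cycloaddition of a diazo compound to an alkyne.

What stays the same in both reactions is the alkyne and the way the ring closes. The alkyne partner is a short nitrile: C9 is the terminal alkyne carbon with its one hydrogen, and C2, the inner alkyne carbon, carries a methylene that leads to the cyano group. The cyano group is untouched in both drawings. The diazo partner has a chain of three atoms, C5, N7 and N1, with the positive charge drawn on N7 and the negative charge on N1. In both the hydrogen member and the 4-chlorophenyl member, two new bonds form: C5-C9 and N1-C2. Nothing is drawn as broken outright. C5-N7 drops to a single bond, and C9-C2 goes from a triple bond to a double bond. The one change sits on C5, an atom that gains a bond. In the hydrogen member the diazo compound is diazomethane, and C5 carries two hydrogens. In the 4-chlorophenyl member one of those hydrogens is replaced by a benzene ring, bonded directly to C5, with chlorine at the ring position opposite that point of attachment. Each product is a five-membered ring of C2, C9, C5, N7 and N1, with double bonds between N7 and N1 and between C2 and C9. C5 is the one ring atom with single bonds alone, and the cyanomethyl chain hangs on C2. In the product of the 4-chlorophenyl member, C5 is a stereocentre, drawn as one hand.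

Both members' barriers are counted from the separated molecules; a gap is called only where it is larger than 1.0 kcal/mol; no structure is optimised anew for either level: the geometries are those of B3LYP-D3(BJ)/def2-SVP; electronic energy and the gas phase apply to every barrier here. The hydrogen member comes to a barrier of 15.5 kcal/mol at B3LYP/def2-SVP, the 4-chlorophenyl member to one of 17.3 kcal/mol; the gap is 1.8 kcal/mol, and the lower barrier is the hydrogen member's. The hydrogen member's barrier stands at 11.0 kcal/mol and the 4-chlorophenyl member's at 11.1 kcal/mol at B3LYP-D3(BJ)/def2-SVP; the gap, 0.1 kcal/mol, is too close to call. Going from B3LYP/def2-SVP to B3LYP-D3(BJ)/def2-SVP, the barrier of the hydrogen member moves by -4.5 kcal/mol, that of the 4-chlorophenyl member by -6.2 kcal/mol: the gap (the 4-chlorophenyl member's barrier less the hydrogen member's) goes from +1.8 kcal/mol to +0.1 kcal/mol and so moves by 1.7 kcal/mol. With 327 pairs of 313 reactions of this class counted, by size, the median move is 6.9 kcal/mol for a barrier and 0.7 kcal/mol for a gap, and eight gaps of ten move by 1.8 kcal/mol or less; the order that is called at B3LYP/def2-SVP, in 238 pairs, stands at B3LYP-D3(BJ)/def2-SVP in 184, is turned round in 11 and is too close to call in 43; this pair is among those counted. Where a further pair of the class comes in, the gap at B3LYP/def2-SVP carries over to B3LYP-D3(BJ)/def2-SVP as it is, within 1.8 kcal/mol in eight cases of ten; against a gap's 0.7 kcal/mol, a barrier's own median move is 6.9 kcal/mol: twice as much or more; none of these numbers says how accurate either level is. With 1.7 kcal/mol, the move of this pair's gap lies within the allowance of 1.8 kcal/mol; the hydrogen member has the lower barrier at B3LYP/def2-SVP; at B3LYP-D3(BJ)/def2-SVP the two are too close to call.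

How often such an estimate holds was counted on some computed cases of the class; for further cases it may hold less often.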